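`N#C[C:4](=O)[CH:8]=[O:7]`

A cyano group and a doubly bonded oxygen sit on C4, and the neighbouring carbon C8 carries one hydrogen and the doubly bonded oxygen O7, as the reaction shows: `N#C[C:4](=O)[CH:8]=[O:7]>>N#C[C:4](=O)[O+:7]=[CH-:8]`. What changes in this step is this: a carbon-oxygen bond forms and a carbon-carbon bond breaks; the class of this step holds steps that start from one molecule, taken from two public data sets and computed anew, that share one pattern of such changes with it. The class takes in which changing bonds share an atom and leaves out all else in a structure; in size the members go up to 9 non-hydrogen atoms.

What is the reactant? The molecule `N#C[C:4](=O)[CH:8]=[O:7]` is a chain of two carbonyl carbons joined by C8-C4, with a formyl group at one end and, at the other, a carbonyl carbon bearing the cyano group. No atom of it bears a formal charge.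

Which bonds change between the labelled atoms? C8-C4 breaks, which parts the two carbons. O7-C4 forms, a new bond from the formyl oxygen to the carbon that bears the cyano group.

How do the reacting atoms stand at the saddle point? There C4, C8 and O7 form a ring of three atoms.

What is new in the product? The molecule `[CH-:8]=[O+:7][C:4](=O)C#N` carries two opposite formal charges on neighbouring atoms. O7 now links C4 and C8 and bears the positive charge. C8, with O7 and its hydrogen as its only partners, bears the negative charge. C4 now bears two oxygens and the cyano group.

The geometries come from B3LYP-D3(BJ)/def2-SVP; the barriers, electronic energies in the gas phase, count from the minimum at the reactant end of the path. The barrier of this step: 68.3 kcal/mol at B3LYP-D3(BJ)/def2-SVP; 66.5 kcal/mol at ωB97M-V/def2-TZVP; the move, -1.8 kcal/mol. For that change the class's median is -2.4 kcal/mol over 46 steps computed alike; eight of ten lie between -3.9 kcal/mol and -0.3 kcal/mol; this step lies inside that span. Take the barrier at B3LYP-D3(BJ)/def2-SVP of a next step computed alike and add the median of its class; the barrier at ωB97M-V/def2-TZVP should lie within 2.1 kcal/mol of that: it held in eight of ten or more of these steps. Two distances for this step: 1.8 kcal/mol between its barriers at B3LYP-D3(BJ)/def2-SVP and at ωB97M-V/def2-TZVP as they stand, 0.6 kcal/mol once the median is added (65.9 kcal/mol): the latter is within the allowance. The 46 steps counted include this step.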